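When people quote the barrier for this step, which number do they mean?

Begin with the step as drawn: `C/[CH:8]=[CH:2]/[CH2:3][Si:7](F)(F)F>>C[C@H:8]([CH:2]=[CH2:3])[Si:7](F)(F)F`. On the left, a trifluorosilyl group sits on the methylene carbon C3, which is bonded to C2 of the double bond C2-C8, and C8 carries a methyl group. On the right, the silyl group sits on C8, beside that methyl group and a hydrogen, and C2 and C3 make up a terminal vinyl group. So Si7-C8 forms and Si7-C3 breaks, while C3-C2 rises to a double bond and C2-C8 drops to a single bond. The step drawn here, read from left to right, is a 1,3-silyl shift of an allylsilane.

Between these two structures lies one saddle point. How high does it stand? Does the number move with the kind of energy? And from where is it counted?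

Let us fix the terms. Unless something else is named, an energy here is an electronic energy at ωB97M-V/def2-TZVP on geometries from B3LYP-D3(BJ)/def2-SVP in the gas phase, and a barrier is counted from the reactant at its lowest located minimum.

Start with the bare electronic energy, where the calculation has a barrier of 47.2 kcal/mol in electronic energy above the reactant at its lowest located minimum at ωB97M-V/def2-TZVP//B3LYP-D3(BJ)/def2-SVP in the gas phase. Next in line is a barrier of 46.6 kcal/mol in electronic energy with zero-point energy above the reactant at its lowest located minimum at ωB97M-V/def2-TZVP//B3LYP-D3(BJ)/def2-SVP in the gas phase. Going from electronic energy to electronic energy with zero-point energy at B3LYP-D3(BJ)/def2-SVP in the gas phase moves the barrier, counted from the reactant at its lowest located minimum, by 0.6 kcal/mol, which counts as about the same.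

The enthalpy of activation is the difference in enthalpy between the saddle point and the reactant. For this silyl shift, the computed value is a barrier of 46.0 kcal/mol in enthalpy above the reactant at its lowest located minimum at ωB97M-V/def2-TZVP//B3LYP-D3(BJ)/def2-SVP in the gas phase. Going from electronic energy to enthalpy at B3LYP-D3(BJ)/def2-SVP in the gas phase lowers the barrier, counted from the reactant at its lowest located minimum, by 1.2 kcal/mol.

Now turn to free energy, with the harmonic treatment at the start. Here the step has a barrier of 48.4 kcal/mol in free energy (harmonic, 1 atm) above the reactant at its lowest located minimum at ωB97M-V/def2-TZVP//B3LYP-D3(BJ)/def2-SVP in the gas phase. Going from electronic energy to free energy (harmonic, 1 atm) at B3LYP-D3(BJ)/def2-SVP in the gas phase raises the barrier, counted from the reactant at its lowest located minimum, by 1.2 kcal/mol. What happens when the low modes are treated differently? The calculation then has a barrier of 47.7 kcal/mol in free energy (low modes after Grimme, 1 atm) above the reactant at its lowest located minimum at ωB97M-V/def2-TZVP//B3LYP-D3(BJ)/def2-SVP in the gas phase.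

The standard state comes at the end of this list. The harmonic treatment now shows a barrier of 48.4 kcal/mol in free energy (harmonic, 1 M) above the reactant at its lowest located minimum at ωB97M-V/def2-TZVP//B3LYP-D3(BJ)/def2-SVP in the gas phase, and the Grimme treatment shows a barrier of 47.7 kcal/mol in free energy (low modes after Grimme, 1 M) above the reactant at its lowest located minimum at ωB97M-V/def2-TZVP//B3LYP-D3(BJ)/def2-SVP in the gas phase.

What about the starting point? One molecule reacts here, so the count begins at the reactant itself. The path has a starting point of its own, and there the calculation has a barrier of 47.2 kcal/mol in electronic energy above the minimum at the reactant end of the path at ωB97M-V/def2-TZVP//B3LYP-D3(BJ)/def2-SVP in the gas phase.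

And where does the step lead? The step has a reaction energy of 3.7 kcal/mol in electronic energy between the minima at the two ends of the path at B3LYP-D3(BJ)/def2-SVP in the gas phase. It also has a reaction energy of 4.0 kcal/mol in electronic energy between the minima at the two ends of the path at ωB97M-V/def2-TZVP//B3LYP-D3(BJ)/def2-SVP in the gas phase.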